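Notes on the reaction as drawn: `O=Cc1ccc([C:2]#[N+:1][S-:7])cc1.Cl[C:9]#[CH:4]>>O=Cc1ccc(-[c:2]2[n:1][s:7][cH:4][c:9]2Cl)cc1`. Groups come first. C2 carries a benzene ring with a formyl group para to it, and C2 is triple-bonded to N1. N1 has a formal positive charge and is bonded to S7, the end atom of the chain, which has a formal negative charge. C9 carries chlorine, C4 carries hydrogen, and these two carbons share a triple bond. One molecule is a nitrile sulfide; the other is chloroacetylene, a terminal alkyne. The two molecules join at both ends: C2-C9 forms between the carbon end of the dipole and the chlorine-bearing alkyne carbon, and S7-C4 forms between the sulfur end and the hydrogen-bearing alkyne carbon. No bond breaks as drawn. C2-N1 and C9-C4 each go from a triple bond to a double bond in the drawing, and the formal charges on N1 and S7 are gone. The product's new ring has five atoms, with nitrogen and sulfur as neighbours. In it C2 bears the formylphenyl ring, C9 bears chlorine and C4 bears hydrogen.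

A card (a summary in numbers, counted over reactions of one class) of this reaction's class rests on 37 reactions that we have computed ourselves; each is, as drawn, a 1,3-dipolar cycloaddition of a nitrile sulfide to an alkyne; they all pair a nitrile sulfide with a terminal alkyne; for each the path counted is the one that bonds the substituted carbon of the alkyne to the carbon end of the dipole. The setting: electronic energy, ωB97M-V/def2-TZVP//B3LYP-D3(BJ)/def2-SVP, the gas phase; a barrier is measured from the separated molecules. From 10.7 kcal/mol to 12.5 kcal/mol run the middle eight tenths of the card's barriers; the median of all is 11.8 kcal/mol. Tried on its own members, each left out in turn, the median of the others misses the calculated barrier by 0.6 kcal/mol on the mean; 100% of these estimates lie within two kcal/mol. The other members' median gives this reaction 11.8 kcal/mol. 12.0 kcal/mol is the barrier from this reaction's own calculation. This reaction's barrier falls inside the span of eight of ten of the card's barriers. The estimate stands 0.2 kcal/mol too low, which is smaller than the 0.6 kcal/mol that the card errs by on the mean. At the saddle point, the card has C2-C9 between 2.38 Å and 2.40 Å in eight of ten reactions and estimates 2.38 Å; calculated: 2.38 Å; the card has S7-C4 between 2.66 Å and 2.68 Å in eight of ten reactions and estimates 2.67 Å; calculated: 2.67 Å.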